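As drawn, `C/[N+:8]([CH2-:7])=[CH:2]/C#N.CO[CH:4]=[CH2:6]>>CO[C@H:4]1[CH2:7][N:8](C)[C@@H:2](C#N)[CH2:6]1` places a cyano group and one hydrogen on C2, a methyl group on N8, and a methoxy group and one hydrogen on C4. The step drawn here, read from left to right, is a 1,3-dipolar cycloaddition of an azomethine ylide to an alkene. The ylide `[CH2-:7]/[N+:8](C)=[CH:2]\C#N` carries a formal positive charge on N8 and a formal negative charge on C7, a methylene end bonded to N8; N8 is also double-bonded to C2. The alkene `[CH2:6]=[CH:4]OC` has C4 as its oxygen-bearing end and C6 as its methylene end. Two bonds form: C2-C6 joins the cyano-bearing carbon of the ylide to the methylene end of the alkene, and C7-C4 joins the methylene end of the ylide to the methoxy-bearing carbon. C6-C4 and N8-C2 each drop to a single bond. The product `CO[C@@H:4]1[CH2:6][C@H:2](C#N)[N:8](C)[CH2:7]1` holds a new five-membered ring of four carbons and one nitrogen, with neutral N8 bearing its methyl group, C2 the cyano group, C4 the methoxy group, and C6 and C7 as ring methylenes.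

Both barriers are electronic energies in the gas phase, counted from the separated molecules, on geometries from B3LYP-D3(BJ)/def2-SVP. Between B3LYP/def2-SVP and B3LYP-D3(BJ)/def2-SVP this step's barrier moves by -8.7 kcal/mol: from 12.2 kcal/mol to 3.5 kcal/mol. Of its class 61 steps are computed alike: for them that move has a median of -9.1 kcal/mol, and eight of ten lie between -10.1 kcal/mol and -7.9 kcal/mol: this step lies inside that span. The barrier at B3LYP-D3(BJ)/def2-SVP of a next step computed alike is estimated by its barrier at B3LYP/def2-SVP with the class's median added, give or take 1.2 kcal/mol: of the steps counted, eight of ten or more bear that out. Left as it stands, this step's 12.2 kcal/mol at B3LYP/def2-SVP lies 8.7 kcal/mol from its barrier at B3LYP-D3(BJ)/def2-SVP; the sum with the median, 3.1 kcal/mol, is 0.4 kcal/mol off, within the allowance. This step is one of the 61 steps counted.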